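Trust only what is drawn, to begin with. In `C[N-:2][N+:5]#[C:6]C(F)(F)F` a methyl group sits on N2, which bears the formal negative charge. Its neighbour N5 bears the formal positive charge and is joined to C6 by a triple bond, and C6 carries the trifluoromethyl group. In `COC[C:9](C)=[CH2:4]` the double bond joins C9 to C4: C9 carries a methyl group and a methoxymethyl group, whereas C4 is a methylene end with two hydrogens and no other substituent. The step as drawn runs `C[N-:2][N+:5]#[C:6]C(F)(F)F.COC[C:9](C)=[CH2:4]>>COC[C@@:9]1(C)[C:6](C(F)(F)F)=[N:5][N:2](C)[CH2:4]1`. The step drawn here, read from left to right, is a 1,3-dipolar cycloaddition of a nitrile imine to an alkene.

Read the right-hand side closely. Two bonds form, C6-C9 and N2-C4, and they close a ring of five atoms: C9, C6, N5, N2 and C4. C9-C4 drops to a single bond. C6-N5 is drawn triple on the left and double on the right. The trifluoromethyl group stays on C6 and the methyl group on N2, while C9 now holds four carbon neighbours.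

The drawing is silent on energies and distances; for those there is only the calculation. What follows is electronic energy at B3LYP-D3(BJ)/def2-SVP in the gas phase, with each barrier counted from the complex of the two partners, wherever nothing else is named. Bond orders are Wiberg bond orders in the IAO basis.

The atoms at issue are C6 and C9 on one side of the ring-to-be, N2 and C4 on the other. What separates C6 from C9, and N2 from C4, at the point nearest the reactant end? 1% of the way along the stretch of the path in which the bonds change, the electronic energy at B3LYP-D3(BJ)/def2-SVP in the gas phase lies 6.2 kcal/mol above the complex of the two partners; C6-C9 measures 2.71 Å (bond order 0.05), N2-C4 measures 2.74 Å (0.05).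

Now test the saddle point itself. Where does the transition state lie? The transition state lies at 34% of the stretch of the path in which the bonds change. And how high does it stand? The calculation gives a 9.6 kcal/mol barrier in electronic energy above the complex of the two partners at B3LYP-D3(BJ)/def2-SVP in the gas phase. Beside it stands a 12.5 kcal/mol barrier in electronic energy above the complex of the two partners at ωB97M-V/def2-TZVP//B3LYP-D3(BJ)/def2-SVP in the gas phase. Is this transition state early or late? At the transition state the two forming bonds stand, on average, at 22% of their change in bond order; under 40% counts as early and over 60% as late, so it is early; the per cent of the stretch measures something else, the place on the way. Along the path the bonds change in one stage.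

Keep the same four atoms in view: C6, C9, N2 and C4. What do C6-C9 and N2-C4 show further along? 51% of the way along the stretch of the path in which the bonds change, the electronic energy at B3LYP-D3(BJ)/def2-SVP in the gas phase lies 6.6 kcal/mol above the complex of the two partners; C6-C9 measures 2.16 Å (bond order 0.45), N2-C4 measures 2.23 Å (0.41).

The path goes on beyond the point at 51% of that stretch: the energy there is still 67.4 kcal/mol above the minimum at the product end of the path. The step comes with a reaction energy that comes to -60.8 kcal/mol in electronic energy between the minima at the two ends of the path at B3LYP-D3(BJ)/def2-SVP in the gas phase.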